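Bonds are where I start. The reaction as drawn is `CCC(=O)/[C:1](=[CH:9]/[N-:8][N+:5]#[C:7]C)[CH3:4]>>CCC(=O)[C:1](/[CH:9]=[N:8]\[N:5]=[CH:7]\C)=[CH2:4]`. H4-C4 breaks and H4-C7 forms. Those are the two bonds that are drawn as made or broken. H4 starts on C4, the methyl carbon attached to C1. It ends on C7, the carbon that carries the other methyl group. I walk the chain between them: C4, C1, C9, N8, N5, C7. That is six atoms. The drawn bonds along this chain have to rearrange. C4-C1 rises to a double bond. C1-C9 drops to a single bond. C9-N8 rises to a double bond. N5-C7 is drawn triple on the left and double on the right. On the left, N5 carries a plus charge and N8 a minus charge. On the right, both are neutral. The ketone group on C1 stays as drawn.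

As drawn, from left to right, this step is a [1,6] shift of hydrogen from a methyl group, cis to the dipole on the far carbon of the vinyl group, to the nitrile carbon of an N-vinyl nitrile imine, giving an azine. This shift is one of two rival steps of this nitrile imine, and this calculation does not show it to beat the other, ring closure to a 4H-pyrazole.

Two questions are open. How high is the saddle point that carries H4 across? And is that height one number or several?

What follows is electronic energy at ωB97M-V/def2-TZVP on geometries from B3LYP-D3(BJ)/def2-SVP in the gas phase, with each barrier counted from the reactant at its lowest located minimum, wherever nothing else is named. I begin with the bare electronic energy, and for the saddle point I write down a barrier that comes to 25.4 kcal/mol above the reactant at its lowest located minimum, in electronic energy at ωB97M-V/def2-TZVP//B3LYP-D3(BJ)/def2-SVP in the gas phase. That is my baseline. Now I walk through the kinds of energy, one at a time.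

Zero-point energy goes in next. That gives a barrier that comes to 22.8 kcal/mol above the reactant at its lowest located minimum, in electronic energy with zero-point energy at ωB97M-V/def2-TZVP//B3LYP-D3(BJ)/def2-SVP in the gas phase. Enthalpy is my next stop. Here I write down a barrier that comes to 21.7 kcal/mol above the reactant at its lowest located minimum, in enthalpy at ωB97M-V/def2-TZVP//B3LYP-D3(BJ)/def2-SVP in the gas phase.

The free energy of activation is the difference in free energy between the saddle point and the reactant, the quantity that sets the rate constant in transition state theory. With every mode treated as harmonic, I reach a barrier that comes to 25.9 kcal/mol above the reactant at its lowest located minimum, in free energy (harmonic, 1 atm) at ωB97M-V/def2-TZVP//B3LYP-D3(BJ)/def2-SVP in the gas phase.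

The low modes are the next thing I change. Treated after Grimme, they give a barrier that comes to 24.5 kcal/mol above the reactant at its lowest located minimum, in free energy (low modes after Grimme, 1 atm) at ωB97M-V/def2-TZVP//B3LYP-D3(BJ)/def2-SVP in the gas phase.

Now I change the standard state. Back with the harmonic treatment, I note a barrier that comes to 25.9 kcal/mol above the reactant at its lowest located minimum, in free energy (harmonic, 1 M) at ωB97M-V/def2-TZVP//B3LYP-D3(BJ)/def2-SVP in the gas phase. With the low modes after Grimme again, I note a barrier that comes to 24.5 kcal/mol above the reactant at its lowest located minimum, in free energy (low modes after Grimme, 1 M) at ωB97M-V/def2-TZVP//B3LYP-D3(BJ)/def2-SVP in the gas phase.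

That leaves where the step leads. The step has a reaction energy of -19.4 kcal/mol between the minima at the two ends of the path, in electronic energy at ωB97M-V/def2-TZVP//B3LYP-D3(BJ)/def2-SVP in the gas phase. It also shows a reaction energy of -14.1 kcal/mol between the minima at the two ends of the path, in electronic energy at B3LYP-D3(BJ)/def2-SVP in the gas phase.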